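The forecaster saw the structures, the bonds that change, the level and the medium. It saw none of the calculation's numbers. Reactant and products, as drawn: `C1(C(=O)[C@@H]([C@H]1[N:5](CCC[CH2:2][Br:4])CCC(C)(C)C)Cc1ccc(cc1)OC)=O>>COc1ccc(cc1)C[C@@H]1[C@H](C(=O)C1=O)[N+:5]1([CH2:2]CCC1)CCC(C)(C)C.[Br-:4]`. As drawn, the step is a displacement of bromide by an amine of the same chain, which closes a ring.

Reading the drawing: the reactant has a four-membered ring with two ketone carbonyls and a methoxyphenylmethyl group. N5 sits on that ring and carries a branched alkyl chain and a bromobutyl arm. C2 is the end of that arm and bears Br4. N5-C2 forms and C2-Br4 breaks. The main product holds the nitrogen as a cation in a new five-membered ring, and bromide is the second product.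

The forecaster reasoned that a neutral molecule going to an ion pair would have to build up its charge separation unaided. It expected a costly step and a late transition state, with the leaving group largely departed. In the forecaster's view, bromide should leave well from an open primary carbon, and the short tether should hold the reacting ends close. Against that, the forecaster argued that the ring carbonyls would weaken the nitrogen as a nucleophile and would disfavour positive charge on it. From these opposing points the forecaster inferred one figure for the free energy barrier. It expected C2-Br4 to be strongly stretched at the transition state, and it expected N5-C2 to be fairly advanced but clearly longer than the finished bond.

Behind both energies and geometries stands a neural network potential named OrbMol v2. For the energies below, numbers mean gas-phase free energy (1 atm, 298 K, low modes treated after Grimme), counted from the reactant-side minimum, unless noted. For the overall step the computation returns a reaction energy of 2.3 kcal/mol between the path's two minima, the products lying together as an ion pair. The saddle point comes with a barrier of 29.0 kcal/mol. The blind forecast of 27.0 kcal/mol for the barrier lies 2.0 kcal/mol under the calculated value. The path was followed from one starting conformer.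

Now the transition state itself. Wiberg bond orders are those of GFN2-xTB. The structure shows a bond order of 0.39 for N5-C2 at the transition state, beside a bond order of 0.47 for C2-Br4.

On to the lengths. The ring of the product offers a yardstick for the forming bond, with N5-C2 measuring 1.53 Å at the product end of the path. Against it stands N5-C2 measuring 1.99 Å in the transition state. The forecast of 2.03 Å for N5-C2 is 0.04 Å longer than the calculated value.

For the bond to bromine there is C2-Br4 measuring 1.95 Å at the reactant end of the path, and then C2-Br4 measuring 2.55 Å at the saddle point. The forecast of 2.60 Å for C2-Br4 is 0.05 Å longer than the calculated value. The potential was built to copy ωB97M-V/def2-TZVPD. The uphill reaction energy belongs to the gas phase. A polar solvent stabilises the ammonium and bromide ions, and there such a ring closure runs downhill.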